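The bonds at issue in `C=[C:4](C)[C@H:7](C)[C:8](=[O:5])[NH:9]N>>C[CH:7]=[C:8]=[O:5].C=[C:4](C)[NH:9]N` are N9-C4, which forms, and C7-C4 and N9-C8, which break. In the reactant `C=[C:4](C)[C@H:7](C)[C:8](=[O:5])[NH:9]N`, C7 carries a methyl group and stands between C4 and the carbonyl carbon C8. C4 carries a methylene end and a methyl group, and C8 carries N9, whose neighbouring nitrogen ends the chain. One molecule becomes two. C7-C8 rises to a double bond, the atoms C7, C8 and O5 leave in `CC=C=O`, and C4 and N9 are joined in `C=C(C)NN`.

The saddle point of this step was located at B3LYP-D3(BJ)/def2-SVP in the gas phase, and the minima on both sides were optimised there as well. At that saddle point four of the five labelled atoms form a ring, and C8-O5, a bond that changes only in its computed order, lies outside it. Every other level in this discussion is a single point on those geometries. What, then, is the height of the saddle point at the level of the geometry? What does each of the other levels give for it? What energy separates the two ends of the path? And how far does each barrier lie from the figure at the geometry's own level?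

Barriers are counted from the minimum at the reactant end of the path; unless something else is named they are given in electronic energy, in the gas phase, at B3LYP-D3(BJ)/def2-SVP. For the optimised saddle point the calculation gives a barrier of 87.6 kcal/mol in electronic energy above the minimum at the reactant end of the path at B3LYP-D3(BJ)/def2-SVP in the gas phase. The single point that keeps the basis set of the geometry yields a barrier of 88.2 kcal/mol in electronic energy above the minimum at the reactant end of the path at B3LYP/def2-SVP//B3LYP-D3(BJ)/def2-SVP in the gas phase. The two remaining single points share a second basis set, and the first of them yields a barrier of 87.9 kcal/mol in electronic energy above the minimum at the reactant end of the path at M06-2X/def2-TZVP//B3LYP-D3(BJ)/def2-SVP in the gas phase. The other one gives a barrier of 87.6 kcal/mol in electronic energy above the minimum at the reactant end of the path at ωB97M-V/def2-TZVP//B3LYP-D3(BJ)/def2-SVP in the gas phase.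

Now the product end of the path. Between the two ends the calculation finds a 33.0 kcal/mol reaction energy in electronic energy between the minima at the two ends of the path at B3LYP-D3(BJ)/def2-SVP in the gas phase. The single point on the original basis set yields a 30.1 kcal/mol reaction energy in electronic energy between the minima at the two ends of the path at B3LYP/def2-SVP//B3LYP-D3(BJ)/def2-SVP in the gas phase. The next single point gives a 31.5 kcal/mol reaction energy in electronic energy between the minima at the two ends of the path at M06-2X/def2-TZVP//B3LYP-D3(BJ)/def2-SVP in the gas phase. The remaining one gives a 32.6 kcal/mol reaction energy in electronic energy between the minima at the two ends of the path at ωB97M-V/def2-TZVP//B3LYP-D3(BJ)/def2-SVP in the gas phase.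

The shifts in the barrier come in the same order. Set against B3LYP-D3(BJ)/def2-SVP, B3LYP/def2-SVP//B3LYP-D3(BJ)/def2-SVP moves the barrier, counted from the minimum at the reactant end of the path, by 0.6 kcal/mol, which counts as about the same, both in electronic energy in the gas phase. For the next single point, set against B3LYP-D3(BJ)/def2-SVP, M06-2X/def2-TZVP//B3LYP-D3(BJ)/def2-SVP moves the barrier, counted from the minimum at the reactant end of the path, by 0.3 kcal/mol, which counts as about the same, both in electronic energy in the gas phase. And for the remaining one, set against B3LYP-D3(BJ)/def2-SVP, ωB97M-V/def2-TZVP//B3LYP-D3(BJ)/def2-SVP moves the barrier, counted from the minimum at the reactant end of the path, by 0.0 kcal/mol, which counts as about the same, both in electronic energy in the gas phase.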